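`CC(=O)N(C)[C:9]1=[C:4](C(F)(F)F)[N:5](C)[C:6](=[O:1])[C:2]1=O>>CC(=O)N(C)[C:9](/[C:4](C(F)(F)F)=[N:5]/C)=[C:2]=O.[C-:6]#[O+:1]`

`CC(C)(C)[C:9]1=[C:4](C(F)(F)F)[N:5](C)[C:6](=[O:1])[C:2]1=O>>CC(C)(C)[C:9](=[C:2]=O)/[C:4](C(F)(F)F)=[N:5]/C.[C-:6]#[O+:1]`

Taken from left to right as drawn, the one reaction is a loss of carbon monoxide from a pyrrole-2,3-dione to an imidoylketene and so is the other.

The acetyl(methyl)amino member and the tert-butyl member both start from one molecule built on a five-membered ring with two carbonyl groups, and both end in two molecules: an open chain and carbon monoxide. In each left-hand side the ring atoms are, in sequence, C9, C4, N5, C6 and C2, and C2 closes the ring onto C9. C6 carries O1, and C2 carries the other carbonyl oxygen. In each right-hand side the chain ends at N5 on one side and at the ketene oxygen on C2 on the other, while C6 and O1 stand apart as carbon monoxide. Two bonds of the left-hand side are gone: N5-C6 and C6-C2 break. Neither right-hand side joins a pair of atoms that was unbonded on the left. The change lies in bond orders as drawn: N5-C4 rises to a double bond, C2-C9 rises to a double bond, C6-O1 rises to a triple bond, and C9-C4 drops to a single bond. The one changed group is the substituent on C9: acetyl(methyl)amino in the acetyl(methyl)amino member, tert-butyl in the tert-butyl member. On both sides it sits on C9, an atom whose own bonds change, and C9 is bonded to C2, one end of the broken C6-C2.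

Only the medium changes; the reaction energies stay electronic and at B3LYP-D3(BJ)/def2-SVP; either member's reaction energy is a difference between the separate, relaxed molecules of the two sides: right-hand side less left-hand side; in the solvent model no structure is relaxed again: reactants and products stand as optimised in the gas phase; which member has the lower, that is the more negative, reaction energy is said only for differences above 1.0 kcal/mol.

In the gas phase the reaction energy of the acetyl(methyl)amino member is 39.7 kcal/mol and that of the tert-butyl member 34.6 kcal/mol: the tert-butyl member is lower in reaction energy by 5.1 kcal/mol.

In a conductor-like polarizable continuum model of acetonitrile, 42.7 kcal/mol is computed as the reaction energy of the acetyl(methyl)amino member, 38.0 kcal/mol as that of the tert-butyl member: a difference of 4.7 kcal/mol, and the tert-butyl member lies lower.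

Subtracting the acetyl(methyl)amino member's reaction energy from the tert-butyl member's gives the energy of a formal exchange: the tert-butyl member's reaction forwards, the acetyl(methyl)amino member's backwards.

As the medium changes, the acetyl(methyl)amino member's reaction energy shifts by +3.0 kcal/mol, the tert-butyl member's by +3.4 kcal/mol; the difference was -5.1 kcal/mol and becomes -4.7 kcal/mol: a change of 0.4 kcal/mol.

From 139 reactions of this class 202 pairs were formed and counted: the median shift of a reaction energy is 4.5 kcal/mol in size, the median change of a difference 0.7 kcal/mol; eight in ten differences change by 1.6 kcal/mol or less; ranking is possible in the gas phase for 150 pairs: in the conductor-like model of acetonitrile the ranking comes out the same in 135, opposite in none, too close to call in 15; this pair was itself counted.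

Looking ahead to the next pair of this class, estimate the difference in the conductor-like model of acetonitrile by the one in the gas phase; eight times out of ten the two lie within 1.6 kcal/mol; of the 150 ranked pairs the ranking survives in 135; for a single reaction energy the median shift is 4.5 kcal/mol, two times the difference's 0.7 kcal/mol or more; what is measured is the change of medium, not the error of the continuum model.

The rule, applied to this pair, misses by 0.4 kcal/mol, within the 1.6 kcal/mol allowed; in the gas phase as in the conductor-like model of acetonitrile, the lower reaction energy belongs to the tert-butyl member.

How often such an estimate holds was counted on some computed cases of the class; for further cases it may hold less often.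

B3LYP-D3(BJ)/def2-SVP puts the gas-phase reaction energies too high: on the same geometries ωB97M-V/def2-TZVP gives +30.1 kcal/mol for the acetyl(methyl)amino member and +24.1 kcal/mol for the tert-butyl member.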